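The step under discussion is `c1c(c[n:6]c2c(N)c(C(OC)=O)sc21)Oc1cccc(c1)OC.C[CH2:3][Br:4]>>C[CH2:3][n+:6]1cc(cc2sc(C(OC)=O)c(c12)N)Oc1cccc(OC)c1.[Br-:4]`. In the substrate, the ring nitrogen N6 carries no substituent and has two ring neighbours: a carbon bearing one hydrogen and a ring-fusion carbon. That fusion carbon is joined to the carbon bearing the amino group, and the adjacent carbon of the sulfur-containing ring bears the ester group. On the other side of N6, the carbon bearing one hydrogen is joined to the carbon that carries the aryloxy group. In the bromoethane, C3 carries Br4, two hydrogens and a methyl group. Two bonds change: N6-C3 forms and C3-Br4 breaks. In the product N6 carries a formal positive charge, and Br4 stands as bromide.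

As drawn, the step is an SN2 attack on an alkyl halide by a pyridine-type nitrogen.

The forecaster reasoned that two neutral partners would become a cation and an anion, with only their mutual attraction to stabilise the separation. It thought that the amino group would raise the nucleophilicity of N6. It also argued that the ester group would take back part of this donation. The forecaster expected the methyl group on C3 to hinder attack from the back. The forecaster pictured a late transition state with C3-Br4 strongly stretched and N6-C3 well developed.

For comparison, the calculation yields C3-Br4 measuring 1.95 Å at the reactant end of the path and N6-C3 measuring 1.49 Å at the product end of the path. The saddle point shows lengths of 1.93 Å for N6-C3 and 2.54 Å for C3-Br4 in the transition state. On the forming bond, the guess of 2.05 Å for N6-C3 was 0.12 Å too long. The guess of 2.55 Å for C3-Br4 lay 0.01 Å too long.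

What do the electrons and bonds look like in that same structure? Wiberg bond orders and charges were taken from GFN2-xTB. The saddle point carries a bond order of 0.38 for N6-C3 at the transition state and a bond order of 0.51 for C3-Br4. As for the direction of electron flow, the substrate has given up charge at the saddle point, and the bromoethane has taken up charge at the saddle point.

How high is the climb to this structure?

Both geometries and energies were taken from a neural network potential named OrbMol v2.

Gas-phase electronic energy is meant, counted from the partners' complex, unless noted.

For this step the calculation arrives at a 38.4 kcal/mol barrier. The blind guess of 25.0 kcal/mol for the barrier ended up 13.4 kcal/mol too low. The path began from a single starting conformer. The potential stands in for ωB97M-V/def2-TZVPD.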